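What can be read off the drawing alone? The reactant `FC(F)(F)c1cccc([C:8]2=[CH:7][CH2:5][N:4]=[N:1][CH2:3]2)c1` holds a six-membered ring. N1 and N4 are joined by a double bond, N1 carries the methylene carbon C3, and N4 carries the methylene carbon C5. C7 and C8 are doubly bonded and close the ring between C5 and C3. C8 bears the aryl ring with its trifluoromethyl group, while C7 bears only a hydrogen. Which bonds have to change? C5-N4 and C3-N1 must break. C5-C7 and C8-C3 each rise to a double bond, N1-N4 rises to a triple bond, and C7-C8 drops to a single bond. The two nitrogens leave as dinitrogen.

As drawn, from left to right, this step is a retro-Diels-Alder loss of dinitrogen from a 3,6-dihydropyridazine to a diene.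

The forecaster reasoned that a very stable dinitrogen and a new conjugated diene should supply a strong driving force. The forecaster assumed that the trifluoromethyl group should matter little for either the barrier or the reaction energy. The forecaster expected an early transition state with one cyclic flow of electrons. The forecaster thought that this early transition state and the stable leaving molecule should ease the barrier.

How high is the barrier, then, and in what kind of energy? A number means nothing until its convention is fixed: the level is ωB97M-V/def2-TZVP//B3LYP-D3(BJ)/def2-SVP in the gas phase and the energies are given in electronic energy, unless something else is named; a barrier is counted from the reactant at its lowest located minimum. On that footing, the saddle point stands at a 12.8 kcal/mol barrier in electronic energy above the reactant at its lowest located minimum at ωB97M-V/def2-TZVP//B3LYP-D3(BJ)/def2-SVP in the gas phase. The blind forecast of 29.0 kcal/mol for the barrier in electronic energy above the reactant at its lowest located minimum at ωB97M-V/def2-TZVP//B3LYP-D3(BJ)/def2-SVP in the gas phase came out 16.2 kcal/mol too high.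

And how much energy does the whole step release? The calculation arrives at a -35.6 kcal/mol reaction energy in electronic energy between the separate, relaxed molecules of the two sides at ωB97M-V/def2-TZVP//B3LYP-D3(BJ)/def2-SVP in the gas phase. On this quantity, the blind forecast of -47.0 kcal/mol for the reaction energy in electronic energy between the separate, relaxed molecules of the two sides at ωB97M-V/def2-TZVP//B3LYP-D3(BJ)/def2-SVP in the gas phase came out 11.4 kcal/mol too low.

Is a bare electronic barrier the number a chemist needs? Once zero-point energy is included, the same saddle point stands at an 11.0 kcal/mol barrier in electronic energy with zero-point energy above the reactant at its lowest located minimum at ωB97M-V/def2-TZVP//B3LYP-D3(BJ)/def2-SVP in the gas phase. The enthalpy of activation is the heat content of the saddle point minus that of the reactant, with zero-point and thermal energy included. For this step the climb comes to an 11.1 kcal/mol barrier in enthalpy above the reactant at its lowest located minimum at ωB97M-V/def2-TZVP//B3LYP-D3(BJ)/def2-SVP in the gas phase.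

What does free energy say? Going from electronic energy to free energy (harmonic, 1 atm) at B3LYP-D3(BJ)/def2-SVP in the gas phase lowers the barrier, counted from the reactant at its lowest located minimum, by 1.9 kcal/mol. The harmonic treatment yields a 10.9 kcal/mol barrier in free energy (harmonic, 1 atm) above the reactant at its lowest located minimum at ωB97M-V/def2-TZVP//B3LYP-D3(BJ)/def2-SVP in the gas phase. Does the standard state matter? Its change yields a 10.9 kcal/mol barrier in free energy (harmonic, 1 M) above the reactant at its lowest located minimum at ωB97M-V/def2-TZVP//B3LYP-D3(BJ)/def2-SVP in the gas phase. And what of the low modes? Treated after Grimme, they give a 10.9 kcal/mol barrier in free energy (low modes after Grimme, 1 atm) above the reactant at its lowest located minimum at ωB97M-V/def2-TZVP//B3LYP-D3(BJ)/def2-SVP in the gas phase. On the other standard state, the same treatment gives a 10.9 kcal/mol barrier in free energy (low modes after Grimme, 1 M) above the reactant at its lowest located minimum at ωB97M-V/def2-TZVP//B3LYP-D3(BJ)/def2-SVP in the gas phase.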